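The question: how high is the barrier of `FC(F)(F)c1cccc([C@H:7]2[CH:8]=[CH:2][O:1]2)c1>>FC(F)(F)c1cccc(/[CH:7]=[CH:8]/[CH:2]=[O:1])c1` at each available level of theory, and by how much do those levels differ?

The bond that has to break is O1-C7, and no new pair of atoms has to be joined. O1-C2 rises to a double bond, C8-C7 rises to a double bond, and C2-C8 drops to a single bond. As drawn, the reactant holds a four-membered ring of O1, C2, C8 and C7. C7 carries a hydrogen and an aryl ring, and that aryl ring bears a trifluoromethyl group meta to C7. C2 and C8 each carry one hydrogen. In the product the same four atoms form an open chain, with the aryl ring on C7 and the oxygen O1 at the other end as an aldehyde oxygen. The double bond between C7 and C8 is drawn trans, and the stereocentre at C7 is gone. As drawn, from left to right, this step is a four-electron ring opening of a 2H-oxete.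

The saddle point and the minima on both sides were optimised at B3LYP-D3(BJ)/def2-SVP in the gas phase. The two other levels, M06-2X/6-31G(d) and M06-2X/6-311+G(d,p), are single points on those structures. What barrier belongs to the level that found the saddle point? What do the two single points give? What reaction energy goes with each level, and by how much does each single-point barrier differ from the barrier at the level of the structures?

Barriers are counted from the reactant at its lowest located minimum; unless something else is named they are given in electronic energy, in the gas phase, at B3LYP-D3(BJ)/def2-SVP. The saddle point of this step presents a 17.5 kcal/mol barrier in electronic energy above the reactant at its lowest located minimum at B3LYP-D3(BJ)/def2-SVP in the gas phase. The first single point gives a 25.1 kcal/mol barrier in electronic energy above the reactant at its lowest located minimum at M06-2X/6-31G(d)//B3LYP-D3(BJ)/def2-SVP in the gas phase. The second single point, on the same saddle point and minima, yields a 24.1 kcal/mol barrier in electronic energy above the reactant at its lowest located minimum at M06-2X/6-311+G(d,p)//B3LYP-D3(BJ)/def2-SVP in the gas phase.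

The two ends of the step come next, with the levels in the same order. The step as drawn carries a -33.4 kcal/mol reaction energy in electronic energy between the separate, relaxed molecules of the two sides at B3LYP-D3(BJ)/def2-SVP in the gas phase. The first single point assigns it a -27.8 kcal/mol reaction energy in electronic energy between the separate, relaxed molecules of the two sides at M06-2X/6-31G(d)//B3LYP-D3(BJ)/def2-SVP in the gas phase. The second single point assigns it a -28.6 kcal/mol reaction energy in electronic energy between the separate, relaxed molecules of the two sides at M06-2X/6-311+G(d,p)//B3LYP-D3(BJ)/def2-SVP in the gas phase.

What remains is the shift of each single-point barrier, again in that order. Going from B3LYP-D3(BJ)/def2-SVP to M06-2X/6-31G(d)//B3LYP-D3(BJ)/def2-SVP, in electronic energy in the gas phase, raises the barrier, counted from the reactant at its lowest located minimum, by 7.6 kcal/mol. For the second single point, going from B3LYP-D3(BJ)/def2-SVP to M06-2X/6-311+G(d,p)//B3LYP-D3(BJ)/def2-SVP, in electronic energy in the gas phase, raises the barrier, counted from the reactant at its lowest located minimum, by 6.6 kcal/mol.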